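A: The step as drawn: `c1c2nc(Nc3cc[nH]n3)c(n2[n:1]cc1)-c1cc(nc(n1)C)NC.C[CH2:7][Br:6]>>N(C)c1cc(nc(C)n1)-c1n2c(ccc[n+:1]2[CH2:7]C)nc1Nc1n[nH]cc1.[Br-:6]`. The substrate has a fused pair of rings, one five-membered and one six-membered. N1 is a ring nitrogen bearing no hydrogen, and it is bonded to a ring carbon and to the ring-fusion nitrogen. That fusion nitrogen is bonded to the carbon that carries the pyrimidine ring, with its methylamino and methyl groups. The neighbouring carbon carries an amino link to a pyrazole ring. On the bromoethane, C7 carries the methyl group and Br6.

B: So N1-C7 forms and C7-Br6 breaks. In the product N1 bears a formal positive charge, and Br6 is bromide. The change drawn is an SN2 attack on an alkyl halide by the ring nitrogen of a pyridine-type heteroarene.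

B: How high is the saddle point, and which number deserves the name of barrier?

A: One convention comes before any number: gas-phase electronic energy is meant, counted from the isolated molecules, unless noted. Both energies and geometries come from OrbMol v2 (a neural network potential). The saddle point of this step has a barrier that comes to 37.7 kcal/mol in electronic energy above the separated molecules. The path began from one starting conformer.

B: Bare electronic energy, then. What does the free energy say?

A: Free energy (298 K, 1 atm, low modes after Grimme) instead of electronic energy raises the barrier from the separate molecules by 13.4 kcal/mol. The same saddle point then has a barrier that comes to 51.1 kcal/mol in free energy above the separated molecules.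

B: What does the treatment of the low modes do?

A: Each vibration's entropy is placed between that of a harmonic oscillator and that of a free rotor, the softer the vibration the closer to the rotor, while zero-point energy and enthalpy stay harmonic.

B: Now the zero of the count. Two partners apart give one zero. Which second zero is there?

A: The same saddle point also has a barrier that comes to 44.2 kcal/mol in electronic energy above the two partners' complex. The electronic barrier is 6.5 kcal/mol higher from the partners' complex than from the separate molecules.

B: And that same zero in free energy?

A: There the saddle point has a barrier that comes to 44.8 kcal/mol in free energy above the complex of the two partners. The potential approximates ωB97M-V with def2-TZVPD.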